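Which bonds have to be made and broken in `C[N+:7](C)(C)[N-:4][C:5](=[O:8])[c:3]1cccc(F)c1>>C[N:7](C)C.Fc1ccc[c:3]([N:4]=[C:5]=[O:8])c1`? C3-N4 forms, and C3-C5 and N4-N7 break.

As drawn, from left to right, this step is a Curtius-type rearrangement of an N-acyl aminimide, the carbon group passing from the acyl carbon to nitrogen as the tertiary amine leaves.

What is the reactant? It is one neutral molecule with two formal charges on neighbouring atoms. N7 carries the positive charge and three methyl groups. N4 carries the negative charge, has no hydrogen, and is bonded to N7 and to the carbonyl carbon C5. C5 has its double bond to O8 and its single bond to C3.

What stands at C3? C3 is a carbon of a six-membered benzene ring, and the ring carbon meta to it bears a fluorine.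

What comes out? The products are two neutral molecules: trimethylamine, `C[N:7](C)C`, with N7 as its nitrogen, and the meta-fluorophenyl isocyanate `[O:8]=[C:5]=[N:4][c:3]1cccc(F)c1`. In the isocyanate, C5-N4 rises to a double bond, and C5 has N4 and O8 as its two neighbours.

All barriers rest on electronic energies from B3LYP-D3(BJ)/def2-SVP; the geometries are those optimised in the gas phase, and a solvent model enters by single-point energies on them; barriers are heights above the reactant at its lowest located minimum.

For this step the calculation gives a barrier of 40.4 kcal/mol in a conductor-like polarizable continuum model of acetonitrile and of 40.3 kcal/mol in the SMD (solvation model based on density) continuum model of acetonitrile, and the shift is -0.1 kcal/mol.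

Looking at all 33 counted steps of this class, the median shift of the barrier is -0.3 kcal/mol; eight of ten lie between -0.4 kcal/mol and -0.1 kcal/mol; this step is one of the counted; it lies at the upper edge of that span.

Should a further step of the class come up, the estimate of the barrier in the SMD model of acetonitrile is the value in the conductor-like model of acetonitrile less 0.3 kcal/mol; the margin on that is 0.2 kcal/mol (so far does the span reach from its median); such a margin leaves each model's own error aside; more than half of the median shift is margin here (0.2 kcal/mol of 0.3 kcal/mol): the direction carries to a further step, the size much less so.

Taking this step as the case, 40.4 kcal/mol less 0.3 kcal/mol is 40.1 kcal/mol, beside 40.3 kcal/mol computed in the SMD model of acetonitrile, so that 0.2 kcal/mol lies between the two, inside the margin; with nothing taken off the gap would be 0.1 kcal/mol: on this step the rule does worse than leaving the barrier as it is.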